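Note to self, groups first, straight from the drawing: `COC(=O)C[C:2](=[CH2:5])[CH2:9][O:7][S@@:8](C)=O>>COC(=O)C[C:2]([CH2:5][S@:8](C)(=O)=[O:7])=[CH2:9]`

On the left, C9 is a methylene group carrying O7, and O7 is bonded to S8. S8 also bears a methyl group and a second oxygen. C2 holds three things: C9, a double bond to the methylene end C5, and a methylene group leading on to the ester group. The ester group stays outside the reacting atoms. On the right, S8 is bonded to C5 and still carries its methyl group, and both oxygens are drawn doubly bonded to it.

As drawn, from left to right, this step is a [2,3] rearrangement of an allyl sulfinate to an allyl sulfone.

Reading the changes off the drawing: C5-S8 forms and C9-O7 breaks. C2-C9 rises to a double bond, C5-C2 drops to a single bond, and O7-S8 rises to a double bond. At the saddle point the reacting atoms form a ring of five atoms.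

The saddle point and the minima on both sides were optimised at B3LYP-D3(BJ)/def2-SVP, in gas phase. Every other level here is a single point on those geometries. How high is the barrier at the geometry's own level? What does each other level do to it? And what separates the two ends of this step?

One convention for these notes: barriers are counted from the reactant at its lowest located minimum; unless something else is named they are given in electronic energy, in the gas phase, at B3LYP-D3(BJ)/def2-SVP.

Shifts come before barriers. The dispersion term has its own entry: at B3LYP-D3(BJ)/def2-SVP, in electronic energy, the D3(BJ) dispersion term lowers the barrier, counted from the reactant at its lowest located minimum, by 1.9 kcal/mol.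

Now the single points, one after another. Going from B3LYP-D3(BJ)/def2-SVP to ωB97X-D/def2-SVP//B3LYP-D3(BJ)/def2-SVP, in electronic energy in the gas phase, raises the barrier, counted from the reactant at its lowest located minimum, by 6.7 kcal/mol. The next level keeps that functional and changes the basis set: going from B3LYP-D3(BJ)/def2-SVP to ωB97X-D/6-311+G(d,p)//B3LYP-D3(BJ)/def2-SVP, in electronic energy in the gas phase, raises the barrier, counted from the reactant at its lowest located minimum, by 3.3 kcal/mol. The basis set stays put for the next one: going from B3LYP-D3(BJ)/def2-SVP to M06-2X/6-311+G(d,p)//B3LYP-D3(BJ)/def2-SVP, in electronic energy in the gas phase, raises the barrier, counted from the reactant at its lowest located minimum, by 7.0 kcal/mol. The remaining level changes both functional and basis set: going from B3LYP-D3(BJ)/def2-SVP to PBE0-D3(BJ)/def2-TZVP//B3LYP-D3(BJ)/def2-SVP, in electronic energy in the gas phase, lowers the barrier, counted from the reactant at its lowest located minimum, by 4.8 kcal/mol.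

Then the barriers themselves, in the same order. The saddle point of this step starts from a barrier of 38.0 kcal/mol at B3LYP-D3(BJ)/def2-SVP in the gas phase, in electronic energy, above the reactant at its lowest located minimum. Next stands a barrier of 39.9 kcal/mol at B3LYP/def2-SVP//B3LYP-D3(BJ)/def2-SVP in the gas phase, in electronic energy, above the reactant at its lowest located minimum. The single points continue with a barrier of 44.7 kcal/mol at ωB97X-D/def2-SVP//B3LYP-D3(BJ)/def2-SVP in the gas phase, in electronic energy, above the reactant at its lowest located minimum. After it comes a barrier of 41.3 kcal/mol at ωB97X-D/6-311+G(d,p)//B3LYP-D3(BJ)/def2-SVP in the gas phase, in electronic energy, above the reactant at its lowest located minimum. The calculation then gives a barrier of 45.0 kcal/mol at M06-2X/6-311+G(d,p)//B3LYP-D3(BJ)/def2-SVP in the gas phase, in electronic energy, above the reactant at its lowest located minimum. The list closes with a barrier of 33.2 kcal/mol at PBE0-D3(BJ)/def2-TZVP//B3LYP-D3(BJ)/def2-SVP in the gas phase, in electronic energy, above the reactant at its lowest located minimum.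

Now the two ends of the step, with the levels in that order once more. The optimised minima have a reaction energy of 4.2 kcal/mol at B3LYP-D3(BJ)/def2-SVP in the gas phase, in electronic energy, between the reactant and the product, each at its lowest located minimum. Next stands a reaction energy of 6.7 kcal/mol at B3LYP/def2-SVP//B3LYP-D3(BJ)/def2-SVP in the gas phase, in electronic energy, between the reactant and the product, each at its lowest located minimum. The single points continue with a reaction energy of 2.2 kcal/mol at ωB97X-D/def2-SVP//B3LYP-D3(BJ)/def2-SVP in the gas phase, in electronic energy, between the reactant and the product, each at its lowest located minimum. After it comes a reaction energy of -1.2 kcal/mol at ωB97X-D/6-311+G(d,p)//B3LYP-D3(BJ)/def2-SVP in the gas phase, in electronic energy, between the reactant and the product, each at its lowest located minimum. Then there is a reaction energy of 2.2 kcal/mol at M06-2X/6-311+G(d,p)//B3LYP-D3(BJ)/def2-SVP in the gas phase, in electronic energy, between the reactant and the product, each at its lowest located minimum. The list closes with a reaction energy of -12.7 kcal/mol at PBE0-D3(BJ)/def2-TZVP//B3LYP-D3(BJ)/def2-SVP in the gas phase, in electronic energy, between the reactant and the product, each at its lowest located minimum. Outside that comparison, ωB97M-V/def2-TZVP, which benchmarks usually find more accurate, gives this step a reaction energy of -9.3 kcal/mol on the same geometries. ωB97M-V/def2-TZVP also gives this step a barrier of 39.6 kcal/mol, though there it is not clearly the better level.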